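`CC(C)(C)/[CH:5]=[CH:9]/[CH2:2][SiH3:3]>>CC(C)(C)[C@H:5]([CH:9]=[CH2:2])[SiH3:3]`

`FC(F)(F)c1ccc(/[CH:5]=[CH:9]/[CH2:2][SiH3:3])cc1>>FC(F)(F)c1ccc([C@@H:5]([CH:9]=[CH2:2])[SiH3:3])cc1`

Each of the two reactions drawn here, read from left to right, is a 1,3-silyl shift of an allylsilane.

The single change between the two structures is the group on C5: the tert-butyl member carries a tert-butyl group there, and the 4-(trifluoromethyl)phenyl member carries a benzene ring with a trifluoromethyl group para to the ring carbon bonded to C5. The rest of each reactant is the same chain. C5 and C9 are joined by a double bond, C9 is bonded to the methylene carbon C2, and C2 carries a silyl group whose silicon atom is Si3. In both reactions, Si3-C5 forms and Si3-C2 breaks, so the silyl group passes from one end of the three-carbon unit C2, C9, C5 to the other. In the same step, C2-C9 rises to a double bond and C9-C5 drops to a single bond. The varied group therefore sits directly on an atom that gains a bond, C5, which is also an end of the reactant's double bond. Each product has a terminal vinyl group made up of C9 and C2. Its C5 is a stereocentre that bears one hydrogen, the silyl group, the vinyl group and the varied group.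

The numbers compared are barriers at B3LYP-D3(BJ)/def2-SVP in the gas phase; both kinds of energy are computed on one set of geometries, optimised at B3LYP-D3(BJ)/def2-SVP, with the harmonic frequencies from there; both members' barriers are counted from the reactant at its lowest located minimum; a gap is called only where it is larger than 1.0 kcal/mol; a zero-point-corrected energy holds the electronic energy and the zero-point energy of the harmonic vibrations.

In electronic energy the calculation gives 52.0 kcal/mol for the tert-butyl member and 47.5 kcal/mol for the 4-(trifluoromethyl)phenyl member, a gap of 4.5 kcal/mol with the 4-(trifluoromethyl)phenyl member as the lower.

In the zero-point-corrected energy one finds a barrier of 51.0 kcal/mol for the tert-butyl member and of 46.5 kcal/mol for the 4-(trifluoromethyl)phenyl member; between the two lies a gap of 4.5 kcal/mol, the 4-(trifluoromethyl)phenyl member being the lower.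

From electronic energy to the zero-point-corrected energy the tert-butyl member's barrier moves by -1.0 kcal/mol and the 4-(trifluoromethyl)phenyl member's by -1.0 kcal/mol: taken as the 4-(trifluoromethyl)phenyl member's barrier less the tert-butyl member's, the gap is -4.5 kcal/mol before the change and after, the same to the tenth.

Taking the counted pairs of the class together, 257 pairs of 198 reactions, a single barrier moves by a median of 1.0 kcal/mol, the gap of a pair by a median of 0.1 kcal/mol, signs left aside; eight of ten gaps stay within 0.2 kcal/mol; the order that is called in electronic energy, in 166 pairs, stands in the zero-point-corrected energy in 160, is turned round in none and is too close to call in 6; the class's count takes in this pair too.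

With a further pair of the class in view, the gap in the zero-point-corrected energy is estimated as the gap in electronic energy, plus or minus 0.2 kcal/mol in eight cases of ten; against a gap's 0.1 kcal/mol, a barrier's own median move is 1.0 kcal/mol: twice as much or more; none of these numbers says how accurate the harmonic treatment is.

Worked on this pair: a move of 0.0 kcal/mol, within the allowance of 0.2 kcal/mol; the pair's order holds: the 4-(trifluoromethyl)phenyl member has the lower barrier in electronic energy and in the zero-point-corrected energy.

How often such an estimate holds was counted on some computed cases of the class; for further cases it may hold less often.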